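The forecaster thought first of the five-membered ring on the left of the drawn step. That step is `CC(C)c1ccccc1-[n:9]1[n:8][n:2][c:6](C)[n:7]1>>CC(C)c1ccccc1[N-:9][N+:7]#[C:6]C.[N:2]#[N:8]`. The step drawn here, read from left to right, is a loss of dinitrogen from a 2-substituted tetrazole to a nitrile imine. The ring runs N9, N8, N2, C6, N7 and back to N9. N9 carries the aryl ring, whose ortho position bears an isopropyl group, and C6 carries the methyl group. Two bonds break, C6-N2 and N9-N8. N2 and N8 leave as dinitrogen, and N9, N7 and C6 stay joined in a chain that keeps the aryl ring at N9 and the methyl group at C6. In the product C6 and N7 are drawn with a triple bond, N7 has a formal positive charge and N9 a formal negative charge.

The forecaster reasoned that the ring bonds would all be short and strong. It argued that the barrier would have to pay for two bonds stretching at once. It expected the ring to give up its own stabilization on top of that. The departure of dinitrogen and the unfolding of the chain should compensate only in part on the electronic energy surface. The forecaster reasoned that the strong heating needed for such fragmentations would be a guide to the barrier. The methyl group on C6 should give some stabilization to the carbon that becomes triply bonded. The ortho isopropyl group should shave a little off the barrier once the ring opens and the aryl group gains freedom. The forecaster concluded with a single figure for the barrier.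

For the lengths, the forecaster reasoned that C6 would become the triply bonded atom. It mistakenly judged C6-N2 to be the weaker of the two ring bonds that break, when the weaker is the nitrogen-nitrogen bond, N9-N8. It expected C6-N2 to be the longer of the two at the saddle point, with N9-N8 stretched less. The forecaster pictured both bonds stretched beyond their ring values, with the dinitrogen fragment still attached. It reasoned that the electronic reaction energy would be uphill. It concluded that the transition state would be central.

The computed path comes next. The path runs in one stage. Along it the ring bond at C6 shows C6-N2 measuring 1.36 Å at the reactant end of the path and then C6-N2 measuring 1.77 Å at the transition state. The forecast of 2.05 Å for C6-N2 turned out 0.28 Å too long. The ring bond at the aryl-bearing nitrogen has N9-N8 measuring 1.33 Å at the reactant end of the path and then N9-N8 measuring 2.20 Å at the transition state. The forecast of 1.90 Å for N9-N8 turned out 0.30 Å too short.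

Bonding at the saddle point is the next question. For this, charges are IAO charges and bond orders are Wiberg bond orders in the IAO basis. The bond order of C6-N2 at the transition state, 0.54, is larger than that of N9-N8, 0.31. The dinitrogen pair and the C6 end of the chain show an N8-N2 bond order of 2.50 at the transition state and a C6-N7 bond order of 1.90. On N9 the calculation has 0.14 e on N9 at the reactant end of the path, then -0.18 e on N9 at the transition state. On N2 it has -0.22 e on N2 at the reactant end of the path, then -0.05 e on N2 at the transition state. Measured as progress, C6-N2 stands at 60% of its change in bond order, while N9-N8 stands at 76% of its change in bond order. The two breaking bonds have made 68% of their change in bond order on average, and the blind forecast that the transition state would be central does not hold: the saddle point is late.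

How high is the climb? For the energies, energies are given in electronic energy at B3LYP-D3(BJ)/def2-SVP in the gas phase and a barrier is counted from the minimum at the reactant end of the path, unless something else is named. The step comes with a reaction energy of 16.2 kcal/mol in electronic energy between the minima at the two ends of the path at B3LYP-D3(BJ)/def2-SVP in the gas phase. Continuum media enter next. At B3LYP-D3(BJ)/def2-SVP, in electronic energy, the SMD (solvation model based on density) continuum model of acetonitrile in place of the gas phase raises the barrier, counted from the reactant at its lowest located minimum, by 2.3 kcal/mol. At B3LYP-D3(BJ)/def2-SVP, in electronic energy, a conductor-like polarizable continuum model of toluene in place of the gas phase moves the barrier, counted from the reactant at its lowest located minimum, by 1.0 kcal/mol: the two values count as about the same. Single points on the same geometries follow. Keeping the functional and changing the basis set yields a 33.6 kcal/mol barrier in electronic energy above the minimum at the reactant end of the path at B3LYP-D3(BJ)/def2-TZVP//B3LYP-D3(BJ)/def2-SVP in the gas phase. A change of functional yields a 43.1 kcal/mol barrier in electronic energy above the minimum at the reactant end of the path at M06-2X/6-311+G(d,p)//B3LYP-D3(BJ)/def2-SVP in the gas phase. A further functional yields a 44.6 kcal/mol barrier in electronic energy above the minimum at the reactant end of the path at ωB97X-D/6-311+G(d,p)//B3LYP-D3(BJ)/def2-SVP in the gas phase. The reference value is a 36.5 kcal/mol barrier in electronic energy above the minimum at the reactant end of the path at B3LYP-D3(BJ)/def2-SVP in the gas phase, and the blind forecast of 39.0 kcal/mol for the barrier in electronic energy above the minimum at the reactant end of the path at B3LYP-D3(BJ)/def2-SVP in the gas phase turned out 2.5 kcal/mol too high.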